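The trifluoromethyl member: `Clc1ccc(/[CH:3]=[S+:1]/[O-:6])cc1.FC(F)(F)[C:9]#[CH:7]>>FC(F)(F)[C:9]1=[CH:7][C@H:3](c2ccc(Cl)cc2)[S:1][O:6]1`

The 3-furyl member: `Clc1ccc(/[CH:3]=[S+:1]/[O-:6])cc1.c1cc([C:9]#[CH:7])co1>>Clc1ccc([C@@H:3]2[S:1][O:6][C:9](c3ccoc3)=[CH:7]2)cc1`

Read from left to right, both reactions drawn here are of one class: each is a 1,3-dipolar cycloaddition of a sulfine (a thiocarbonyl oxide) to an alkyne.

Single change first: the group on C9 of the alkyne. In the trifluoromethyl member it is a carbon carrying three fluorines. In the 3-furyl member it is a furan ring, joined through a ring carbon that has no bond to the ring oxygen. Everything else in the two drawings is shared.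

The sulfine, same in both: C3 carries one hydrogen and a para-chlorophenyl ring, and it is double-bonded to S1. S1 has the formal plus charge and is bonded to O6, which has the formal minus charge, so C3, S1 and O6 make up the three-atom unit. In the alkyne, C7 is the terminal carbon with its hydrogen, and C9 is the other end of the triple bond.

Two bonds form in both reactions: C3-C7 and O6-C9. No bond breaks outright as drawn. C3-S1 drops to a single bond, and C7-C9 is drawn triple on the left and double on the right. The changed group stands directly on C9, an atom that takes on a new bond, and it is bonded to neither C7 nor O6.

Each product is a neutral ring of five atoms, running C3, C7, C9, O6, S1, with C7-C9 as the ring double bond. C3 keeps its hydrogen and its chlorophenyl ring, and C9 keeps the changed group.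

At 1.0 kcal/mol or less a gap counts as too close to call; the zero of both barriers is the separated molecules; all barriers here are electronic energies from one level, B3LYP-D3(BJ)/def2-SVP; the geometries come from the gas phase for both media. In the gas phase one finds a barrier of 8.3 kcal/mol for the trifluoromethyl member and of 8.7 kcal/mol for the 3-furyl member; at 0.4 kcal/mol apart the two are too close to call. The barriers in a conductor-like polarizable continuum model of toluene are 9.2 kcal/mol for the trifluoromethyl member and 10.4 kcal/mol for the 3-furyl member; the trifluoromethyl member's is the lower by 1.2 kcal/mol. The change from the gas phase to the conductor-like model of toluene moves the trifluoromethyl member's barrier by +0.9 kcal/mol and the 3-furyl member's by +1.7 kcal/mol: the gap (the 3-furyl member's barrier less the trifluoromethyl member's) goes from +0.4 kcal/mol to +1.2 kcal/mol and so moves by 0.8 kcal/mol. Over 562 counted pairs, made of 457 reactions of this class, the same change of medium moves a barrier by 1.6 kcal/mol in the median and a pair's gap by 0.2 kcal/mol, sizes without sign; eight of ten gaps move by 0.5 kcal/mol or less; where the gap is called in the gas phase, in 276 pairs, the order holds in the conductor-like model of toluene in 243, turns in none and is too close to call in 33; the count holds this pair too. With a further pair of the class in view, the gap in the conductor-like model of toluene is usually found within 0.5 kcal/mol of the gap in the gas phase; against a gap's 0.2 kcal/mol, a barrier's own median move is 1.6 kcal/mol: twice as much or more; these numbers leave aside how near the continuum model comes to the truth. For this pair the gap's move is 0.8 kcal/mol: beyond the 0.5 kcal/mol of eight in ten; too close to call in the gas phase, the pair's order is called in the conductor-like model of toluene: the trifluoromethyl member has the lower barrier.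

How often such an estimate holds was counted on some computed cases of the class; for further cases it may hold less often.

Oxidised sulfur needs a larger basis than def2-SVP. B3LYP-D3(BJ)/def2-SVP puts the gas-phase barriers too low: on the same geometries ωB97M-V/def2-TZVP gives 17.0 kcal/mol for the trifluoromethyl member and 18.2 kcal/mol for the 3-furyl member.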